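Look at the groups around the reacting atoms in `O(C(=O)/N=c1/o[n-:5][n+](c1)N1CCOCC1)CC1CS[C@H]2N(C(=O)[C@H]2NC(=O)Cc2sccc2)C=1C(=O)[O-].C[CH2:6][Br:7]>>C1(=C(C(=O)[O-])N2C(=O)[C@H]([C@H]2SC1)NC(Cc1sccc1)=O)COC(/N=c1\o[n:5]([n+](N2CCOCC2)c1)[CH2:6]C)=O.[Br-:7]`. N5 bears a formal minus charge and has two ring neighbours: the ring oxygen and a nitrogen with a formal plus charge, and that nitrogen carries a morpholine ring. The ring holding these charges has five atoms. The carboxylate group of the substrate carries a second minus charge elsewhere in the molecule. C6 is a methylene carbon with a methyl group and Br7 on it. The drawing asks for two changes: N5-C6 forms and C6-Br7 breaks. In the product N5 bears the ethyl group and shows no formal charge, the plus charge stays on its ring neighbour, and Br7 stands alone as bromide.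

The drawing shows a displacement of halide from an alkyl halide by a formally negative ring nitrogen.

How high is the barrier of this step? What happens to that height when the kind of energy changes? And from where is it counted?

Before any energy, barriers count from the separate molecules, in gas-phase electronic energy, if nothing else is said. The source of both energies and geometries is OrbMol v2, which is a neural network potential. The computation shows a barrier of 31.1 kcal/mol in electronic energy above the isolated molecules for this step. The path began from a single starting conformer.

Next comes the kind of energy. Treating low modes after Grimme means that the entropy of each vibration lies between that of a harmonic oscillator and that of a free rotor, the softer the vibration the closer to the rotor, while zero-point energy and enthalpy stay harmonic. With free energy in this form, this step shows a barrier of 45.0 kcal/mol in free energy (1 atm, 298 K, low modes after Grimme) above the isolated molecules. The barrier counted from the separate molecules goes up by 13.9 kcal/mol when free energy is used instead of electronic energy.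

Now the zero of the count. The same saddle point carries a barrier of 46.5 kcal/mol in electronic energy above the complex of the two partners. Counting from the two partners' complex instead of the isolated molecules adds 15.4 kcal/mol to the electronic barrier. Beside it stands a barrier of 46.4 kcal/mol in free energy above the complex of the two partners. The potential imitates ωB97M-V/def2-TZVPD.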